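`C[C@H:2]1[CH:8]=[C:1](C2CC2)[CH2:7][C:6](=O)[O:9]1`

The bonds to be broken are C7-C6 and C2-O9 on the left of this drawing, and the bonds to be made are three new double bonds on the right: `C[C@H:2]1[CH:8]=[C:1](C2CC2)[CH2:7][C:6](=O)[O:9]1>>C/[CH:2]=[CH:8]/[C:1](C1CC1)=[CH2:7].O=[C:6]=[O:9]`.

As drawn, from left to right, this step is a retro-hetero-Diels-Alder loss of carbon dioxide from a 3,6-dihydro-2-pyranone to a diene.

The left side is one molecule, a six-membered ring of five carbons and one oxygen, running O9, C2, C8, C1, C7, C6 and back to O9. C6 is the carbonyl carbon of the ring ester, with its own doubly bonded oxygen outside the ring. C2 carries a methyl group and one hydrogen and is a stereocentre as drawn. C8 carries one hydrogen, C1 carries a cyclopropyl group, and C7 is a methylene group. The one carbon-carbon double bond of the ring is C1-C8.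

The right side holds two molecules, and neither has the six-membered ring. One is carbon dioxide, built from C6, O9 and the old carbonyl oxygen, and there O9-C6 rises to a double bond. The other is an open-chain diene on the four carbons C2, C8, C1 and C7. In it C8-C2 rises to a double bond, drawn trans, and C7-C1 rises to a double bond, which makes C7 the methylene end of the diene. C1-C8 drops to a single bond. C2 is a stereocentre on the left and has no stereocentre on the right. No bond on the right joins two atoms that were unbonded on the left.

Throughout this class one molecule becomes two; a single level serves throughout, B3LYP-D3(BJ)/def2-SVP in the gas phase, for geometries and harmonic frequencies too; the two reaction energies told here are taken between the separate, relaxed molecules of the two sides, as the product side's energy less the reactant side's.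

For this step the calculation gives a reaction energy of 4.3 kcal/mol in electronic energy and of 0.6 kcal/mol with zero-point energy: its correction is -3.7 kcal/mol.

Zero-point energy is what vibrations hold even at absolute zero; two molecules made from one have fewer vibrations together than the one had.

Leaving the class aside and counting all 8,144 computed steps in which one molecule becomes two, none larger than 24 non-hydrogen atoms, the middle one of the corrections is -3.8 kcal/mol; four in five stay between -5.0 kcal/mol and -2.4 kcal/mol; where no class is known, take 3.8 kcal/mol off the electronic reaction energy and keep a margin of 1.4 kcal/mol.

-3.6 kcal/mol is the median correction of 492 counted steps of this one class; four in five of them lie from -3.9 kcal/mol to -3.3 kcal/mol; this step lies inside that range.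

The reaction energy with zero-point energy of a further step of this class is estimated by its electronic reaction energy less 3.6 kcal/mol, the margin being 0.3 kcal/mol (how far that range reaches from its median); both margins are on the correction between the two kinds of energy, neither on the level's own error.

Here the rule by the count of molecules yields 0.5 kcal/mol and the calculation 0.6 kcal/mol: a gap of 0.1 kcal/mol, inside that rule's margin of 1.4 kcal/mol.

With the class known, 4.3 kcal/mol less 3.6 kcal/mol comes to 0.7 kcal/mol, which leaves 0.1 kcal/mol to the computed 0.6 kcal/mol, inside the class's margin of 0.3 kcal/mol; here the two rules come equally near.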